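`C[C:6](C)=[CH2:4].[H]/N=[CH:5]/[NH2:7]`

Start with what you can read off the drawing: two methyl groups sit on C6, C4 is a methylene end joined to C6 by a double bond, and C5 stands between an amino nitrogen, N7, and an imine nitrogen. Here is the whole reaction: `C[C:6](C)=[CH2:4].[H]/N=[CH:5]/[NH2:7]>>C[CH:6](C)[CH3:4].N=[C:5]=[NH:7]`. Sorted by what happens to the bonds, this step stands with steps that start from two molecules, from a public data set, recomputed at one level, in which likewise two carbon-hydrogen bonds form, a carbon-hydrogen bond breaks, a hydrogen-nitrogen bond breaks, a carbon-nitrogen single bond becomes a double bond and a carbon-carbon double bond becomes a single bond. For the class it counts which bonds change and which of them share an atom, nothing else in the molecules; no member has more than 10 non-hydrogen atoms.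

What are the two molecules? On the left you have isobutene, which carries the carbon-carbon double bond, and formamidine, whose one carbon is C5. What bears which hydrogens? C4 bears two hydrogens and C6 bears none. In formamidine, C5 bears H5, N7 bears H7 and one further hydrogen, and the imine nitrogen bears one hydrogen of its own.

Which bonds change between these named atoms? On the formamidine side, C5-H5 breaks and N7-H7 breaks, and N7-C5 rises to a double bond. On the isobutene side, C6-C4 drops to a single bond. Between the two molecules, C4-H5 forms and C6-H7 forms. At the saddle point the reacting atoms form a ring of six atoms: C4, H5, C5, N7, H7 and C6.

What is new on the right? You now have isobutane, in which C4 is a methyl carbon and C6 bears the former H7. Beside it stands a molecule in which C5 bears no hydrogen and has a double bond to each nitrogen.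

One level throughout, B3LYP-D3(BJ)/def2-SVP, geometries and harmonic frequencies included; 298.15 K, ideal gases at 1 atm each; in this class two molecules meet at the saddle point; each barrier is taken from the separated molecules. To the electronic barrier are added the changes in zero-point energy and thermal enthalpy and the entropy term, which is minus the temperature times the change in entropy. This step's barrier is 48.2 kcal/mol in electronic energy and 55.6 kcal/mol in free energy: a correction of +7.4 kcal/mol. Two molecules become one unit at the saddle point, so free motion turns into vibration: the entropy term alone comes to +12.0 kcal/mol. Over 51 counted steps of the class: a median correction of +8.4 kcal/mol, +7.5 kcal/mol to +9.2 kcal/mol for four in five; this step's correction lies under that range. Adding 8.4 kcal/mol to the electronic barrier of each of these steps gave the one in free energy to within 0.9 kcal/mol in at least four cases in five: the margin to keep. Applied here the rule yields 56.6 kcal/mol, the calculation 55.6 kcal/mol; that leaves 1.0 kcal/mol, which is outside the margin. With the geometries unchanged, a better level, ωB97M-V/def2-TZVP, gives this step an electronic barrier of 60.4 kcal/mol.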